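`C/[CH:5]=[CH:3]/[CH2:4][CH2:8]/[CH:9]=[CH:1]/c1ccccc1`

A methyl group sits on C5 and a phenyl ring sits on C1, and these two carbons are the outer ends of the reacting chain C5, C3, C4, C8, C9, C1. Next to C5 stands C3, and next to C1 stands C9; each of these two inner alkene carbons carries one hydrogen and no other substituent. C4 and C8 are methylene carbons, joined to each other at the middle of the chain. The reactant, `C/[CH:5]=[CH:3]/[CH2:4][CH2:8]/[CH:9]=[CH:1]/c1ccccc1`, is thus an open-chain hydrocarbon with two carbon-carbon double bonds, one between C5 and C3 and one between C9 and C1, each drawn trans. The methyl group and the phenyl ring each stand on an alkene carbon.

In this step, C5-C1 forms, joining the two substituted ends of the chain, and C4-C8 breaks, separating the two methylene carbons. C3-C4 rises to a double bond, and C8-C9 rises to a double bond. C5-C3 drops to a single bond, and C9-C1 drops to a single bond. The six reacting atoms form a ring at the transition state, and that ring is a chair.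

The product, `C[C@H:5]([CH:3]=[CH2:4])[C@H:1](c1ccccc1)[CH:9]=[CH2:8]`, is an isomer of the reactant, again an open-chain hydrocarbon with two carbon-carbon double bonds. Both of these now end in a terminal methylene carbon, C4 on one side and C8 on the other. The methyl group stays on C5, which also carries one hydrogen and the vinyl group made of C3 and C4. The phenyl ring stays on C1, which also carries one hydrogen and the vinyl group made of C9 and C8. Both substituents now stand on saturated carbons, directly bonded to each other, and each of these two carbons is a stereocentre as drawn.

A card of this reaction's class is counted over 36 reactions that we have computed ourselves, each with a path that joins its two ends; each is, as drawn, a Cope rearrangement; all of them are computed here along the path that passes through a chair-shaped saddle point, and start from a 1,6-disubstituted 1,5-diene. The level is ωB97M-V/def2-TZVP//B3LYP-D3(BJ)/def2-SVP in the gas phase, the energies are electronic, and a barrier counts from the minimum at the reactant end of the path. Eight of ten barriers of the card lie between 38.3 kcal/mol and 41.6 kcal/mol; the median is 39.5 kcal/mol. How far such an estimate carries, the members show: left out in turn and given the median of the others, they are missed by 1.0 kcal/mol on the mean; for 86% of them the estimate lies within two kcal/mol. Left out in its turn, this reaction is given 39.5 kcal/mol. Its calculated barrier is 39.1 kcal/mol. This barrier lies inside the span in which eight of ten of the card's barriers lie. The estimate missed by 0.4 kcal/mol, too high; that is smaller than the card's mean error of 1.0 kcal/mol. At the saddle point, for C5-C1 the card's middle eight tenths run from 2.11 Å to 2.17 Å, the card's estimate is 2.15 Å, the calculated length 2.16 Å; for C4-C8 the card's middle eight tenths run from 2.16 Å to 2.28 Å, the card's estimate is 2.23 Å, the calculated length 2.25 Å. Judged by how far the bond changes have come, the transition state is central.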